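Bonds to make and break in `C[C:3](N)=[O:2].C=[N:9][CH:8](C)C>>C=[N:9][C:3](C)(N)[O:2][CH:8](C)C`: the ones to watch are N9-C3, C8-O2, C8-N9 and C3-O2. By its class are meant the steps of two public data sets, computed anew, that share its pattern of bonds formed, broken and changed in order between the same elements.

Note to self, the partners. `C[C:3](N)=[O:2]` is acetamide: C3 is the carbonyl carbon, double-bonded to O2, and it also carries a methyl group and an amino group. `C=[N:9][CH:8](C)C` is an imine: N9 is double-bonded to an unlabelled methylene carbon and single-bonded to C8. C8 is the methine carbon of an isopropyl group, with one hydrogen and two methyl groups on it. Neither molecule carries a formal charge as drawn.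

Now the changes. N9-C3 is a new bond, joining the imine nitrogen to the carbonyl carbon. C8-N9 breaks, and N9 loses the isopropyl group. C8-O2 is a new bond, and it gives O2 that same isopropyl group. C3-O2 drops to a single bond; C3 and O2 stay bonded to one another in the product. The bond from N9 to the methylene carbon is untouched, the amino group keeps both its hydrogens, and no hydrogen changes its atom. No atom leaves: two molecules give one product. At the saddle point the reacting atoms C3, O2, C8 and N9 form a ring of four atoms.

New in the product: C3 has four single bonds, to its methyl group, its amino group, O2 and N9. O2 bridges C3 and C8, C8 bears O2 in place of N9, and N9 has C3 as its single-bonded neighbour.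

The geometries come from B3LYP-D3(BJ)/def2-SVP; the barriers, electronic energies in the gas phase, count from the separated molecules. This step's barrier is 78.6 kcal/mol at M06-2X/def2-TZVP and 76.2 kcal/mol at ωB97M-V/def2-TZVP: it moves by -2.4 kcal/mol. Among the 121 steps of its class computed alike the median move is -1.0 kcal/mol; between -2.4 kcal/mol and -0.1 kcal/mol lie eight of ten: this step lies at the lower edge of that span. The barrier at M06-2X/def2-TZVP with the class's median added came within 1.4 kcal/mol of the barrier at ωB97M-V/def2-TZVP in eight of ten or more of these steps: allow for as much on a next step of the class. This step's own sum, 77.6 kcal/mol, misses its barrier at ωB97M-V/def2-TZVP by 1.4 kcal/mol: within the allowance; taken as it is, the barrier at M06-2X/def2-TZVP misses that at ωB97M-V/def2-TZVP by 2.4 kcal/mol; this step is one of the 121 steps counted.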